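`O=C1CC[N+:2](=[CH2:4])[N-:9]1.C[C:7](C1CC1)=[CH2:1]`

C4-C7 and N9-C1 are the two bonds to be made in `O=C1CC[N+:2](=[CH2:4])[N-:9]1.C[C:7](C1CC1)=[CH2:1]>>C[C@@:7]1(C2CC2)[CH2:4][N:2]2CCC(=O)[N:9]2[CH2:1]1`. As drawn, from left to right, this step is a 1,3-dipolar cycloaddition of an azomethine imine to an alkene.

What is the azomethine imine here? It is `[CH2:4]=[N+:2]1CCC(=O)[N-:9]1`, a five-membered ring of N2, N9, a carbonyl carbon and two methylene carbons. N2 carries the positive formal charge and a double bond to C4, a methylene carbon outside the ring. N9 carries the negative formal charge and is bonded to N2 and to the carbonyl carbon.

What is the alkene? It is `[CH2:1]=[C:7](C)C1CC1`. Its double bond joins C1, a methylene end, to C7, and C7 bears a methyl group and a cyclopropyl group.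

What becomes of the two double bonds? C4-N2 drops to a single bond, and C7-C1 drops to a single bond.

What does the product look like? It is `C[C@@:7]1(C2CC2)[CH2:4][N:2]2CCC(=O)[N:9]2[CH2:1]1`. A new five-membered ring runs through C7, C4, N2, N9 and C1, and it shares the atoms N2 and N9 with the ring that holds the carbonyl group. Neither N2 nor N9 bears a formal charge there. C7 is a stereocentre as drawn, bonded to C4 and C1 besides its methyl and cyclopropyl groups.

Every barrier is taken from the separated molecules; the level is B3LYP-D3(BJ)/def2-SVP throughout, and the kind of energy is electronic; the geometries are those optimised in the gas phase, and a solvent model enters by single-point energies on them. This step's barrier is 8.0 kcal/mol in the gas phase and 10.5 kcal/mol in a conductor-like polarizable continuum model of toluene; the shift with the change of medium is +2.5 kcal/mol. With 222 steps of this class counted, the same change of medium shifts the barrier by +1.6 kcal/mol in the median, and by +0.8 kcal/mol to +2.6 kcal/mol in eight of ten; this step belongs to those counted and lies within that span. When a further step of the class is taken up, to get the barrier in the conductor-like model of toluene, add 1.6 kcal/mol to the one in the gas phase; the margin on that is 1.0 kcal/mol, the span's greatest distance from the median; no error of a continuum model is in that margin, only the spread of the shift; with 1.0 kcal/mol of margin on 1.6 kcal/mol, eight cases of ten share the sign of the shift, while its size runs from +0.8 kcal/mol to +2.6 kcal/mol. On the present step 8.0 kcal/mol plus 1.6 kcal/mol comes out at 9.6 kcal/mol, beside 10.5 kcal/mol computed in the conductor-like model of toluene, a distance of 0.9 kcal/mol, inside the margin; without the 1.6 kcal/mol of the rule the gap is 2.5 kcal/mol.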